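`C=CC[N+:5](=[CH2:7])[O-:9].C[C:8]([N+](=O)[O-])=[CH2:2]`

Which bonds have to be made and broken between N5, C7, O9, C8 and C2 in `C=CC[N+:5](=[CH2:7])[O-:9].C[C:8]([N+](=O)[O-])=[CH2:2]>>C=CC[N:5]1[CH2:7][C@@:8](C)([N+](=O)[O-])[CH2:2][O:9]1`? The step drawn here, read from left to right, is a 1,3-dipolar cycloaddition of a nitrone to an alkene. Start on the left, with the nitrone `C=CC[N+:5](=[CH2:7])[O-:9]`. What do you find at its reacting atoms? N5 bears the positive charge and an allyl group, and it has a double bond to C7, a methylene carbon. O9 is singly bonded to N5 and bears the negative charge. Now take the alkene `C[C:8]([N+](=O)[O-])=[CH2:2]`. C8 carries a methyl group and a nitro group, and its double bond runs to C2, a methylene end. Which bonds are new on the product side? C7-C8 forms, joining the carbon of the nitrone to the substituted alkene carbon, and O9-C2 forms, joining the oxygen to the methylene end. And what is gone? C7-N5 drops to a single bond, and C8-C2 drops to a single bond. What do you get on the right? You get `C=CC[N:5]1[CH2:7][C@@:8](C)([N+](=O)[O-])[CH2:2][O:9]1`, a single molecule with a ring of five atoms, in the order N5, C7, C8, C2, O9. The formal charges on N5 and O9 are gone, and C8, still bearing its methyl and nitro groups, is drawn with a defined configuration. Reaction energies are differences between the separate, relaxed molecules of the two sides; one set of geometries, optimised at B3LYP-D3(BJ)/def2-SVP, serves both levels; electronic energies in the gas phase are used throughout. At M06-2X/def2-TZVP this step's reaction energy is -34.2 kcal/mol; at ωB97M-V/def2-TZVP it is -35.5 kcal/mol: the reaction energy shifts by -1.3 kcal/mol. Among the 482 steps counted for this class, the median shift is -1.6 kcal/mol and eight of ten fall between -2.5 kcal/mol and -0.8 kcal/mol; this step, one of those counted, lies inside that span. For a further step in this class, its reaction energy at M06-2X/def2-TZVP less 1.6 kcal/mol stands for the one at ωB97M-V/def2-TZVP; 0.9 kcal/mol is the margin, that span's farthest reach from its median; what the margin covers is the shift's spread among the counted steps, not the error of either level. Worked on this step, -34.2 kcal/mol less 1.6 kcal/mol makes -35.8 kcal/mol; the value computed at ωB97M-V/def2-TZVP is -35.5 kcal/mol; the two values lie 0.3 kcal/mol apart, inside the margin.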